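Begin at the reactant end of the path, and trust nothing yet but the drawing: `COC(=O)[N:9]=[N+:2]=[N-:7].CCCC[C:4]#[CH:8]>>CCCC[c:4]1[n:9](C(=O)OC)[n:2][n:7][cH:8]1`. As drawn, from left to right, this step is a 1,3-dipolar cycloaddition of an azide to an alkyne. The left side holds two molecules. In the azide the nitrogen chain runs N9, N2, N7: N9 carries the ester group, N2 bears the formal plus charge, and N7 bears the formal minus charge and stands at the open end of the chain. N9-N2 and N2-N7 are both drawn as double bonds. In the alkyne, C4 and C8 are joined by a triple bond; C4 carries the butyl chain and C8 carries a hydrogen.

The right side shows one molecule with a ring of five atoms, read round as C4, N9, N2, N7, C8. The ester group is still on N9 and the butyl chain is still on C4, so the two groups sit on neighbouring ring atoms, while C8 keeps its hydrogen. The drawing demands two new bonds: N9-C4 forms and N7-C8 forms. The ring also holds N9-N2, N2-N7 and C4-C8. A drawing names bonds, though, and it carries no energy. A sceptic wants distances and heights from the calculation, and those need terms. Here the level is B3LYP-D3(BJ)/def2-SVP in the gas phase, energies are told in electronic energy and a barrier is measured from the complex of the two partners, save where something else is named. The bond orders are of Wiberg's kind, in the IAO basis and the charges are IAO charges.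

How far apart are N9 and C4, and N7 and C8, near the start of the stretch, and what does that point cost? 2% into the stretch of the path in which the bonds change, the electronic energy at B3LYP-D3(BJ)/def2-SVP in the gas phase stands at 14.9 kcal/mol above the complex of the two partners; N9-C4 is 2.47 Å long (bond order 0.07), N7-C8 is 2.54 Å long (0.07).

Where does the transition state lie? The transition state is reached at 31% of the stretch of the path in which the bonds change.

How high is the transition state that joins N9 to C4 and N7 to C8? The calculation gives a 20.5 kcal/mol barrier above the complex of the two partners, in electronic energy at B3LYP-D3(BJ)/def2-SVP in the gas phase. Beside it stands a 24.8 kcal/mol barrier above the complex of the two partners, in electronic energy at ωB97M-V/def2-TZVP//B3LYP-D3(BJ)/def2-SVP in the gas phase.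

How far have the bond changes come at that transition state? Judged by how far the bond changes have come at the transition state, 22% on average (under 40% early, over 60% late), the transition state is early; the per cent of the stretch says where it lies on the way, which is another measure. The path has a single stage.

Further along the stretch, what has become of the pairs N9 and C4, and N7 and C8? 77% into the stretch of the path in which the bonds change, the electronic energy at B3LYP-D3(BJ)/def2-SVP in the gas phase stands at 15.4 kcal/mol below the complex of the two partners; N9-C4 is 1.81 Å long (bond order 0.82), N7-C8 is 1.50 Å long (1.07).

The point at 77% of that stretch is not the path's end: its energy stands 45.3 kcal/mol above the minimum at the product end of the path. The step comes to a reaction energy of -60.7 kcal/mol between the minima at the two ends of the path, in electronic energy at B3LYP-D3(BJ)/def2-SVP in the gas phase.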